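Look at the step as drawn, `C/[C:8](N)=[CH:9]\[N:1]=[CH2:6]>>C[C:8]1(N)[CH2:6][N:1]=[CH:9]1`, and read off what sits on the reacting atoms: C8 carries a methyl group and an amino group, and C9 next to it carries one hydrogen. This step is classed by the bonds that change in it: a carbon-carbon bond forms, a carbon-nitrogen single bond becomes a double bond, a carbon-carbon double bond becomes a single bond and a carbon-nitrogen double bond becomes a single bond; the other members are steps that start from one molecule, taken from a public data set and computed anew, that share this pattern. The class takes in which changing bonds share an atom and leaves out all else in a structure; in size the members go up to 10 non-hydrogen atoms. What do you have on the left, then? You have an open chain of four reacting atoms: C8 is double-bonded to C9, C9 is singly bonded to N1, and N1 is double-bonded to C6, a methylene end with its two hydrogens. Which atoms have to meet? C8 and C6, the two ends of that chain. C8-C6 forms, and the chain closes on itself. C8-C9 drops to a single bond. C9-N1 rises to a double bond. C6-N1 drops to a single bond. At the saddle point the reacting atoms form a ring of four atoms. And what is new on the right, in `C[C:8]1(N)[CH:9]=[N:1][CH2:6]1`? You now have a four-membered ring, with its carbon-nitrogen double bond between C9 and N1. C8 bears the methyl group, the amino group, C9 and C6, and C6 is a methylene group linking C8 to N1. Gas phase, electronic energies, barriers from the minimum at the reactant end of the path; the geometries come from B3LYP-D3(BJ)/def2-SVP. 36.3 kcal/mol at B3LYP-D3(BJ)/def2-SVP, 35.0 kcal/mol at ωB97M-V/def2-TZVP: this step's barrier moves by -1.3 kcal/mol between the two. The 289 steps of its class computed alike show -0.8 kcal/mol in the median for that change, eight of ten between -3.4 kcal/mol and +0.7 kcal/mol: this step lies inside that span. The class's median move, -0.8 kcal/mol, is smaller than the allowance, so it is the allowance that counts; what carries over to a next step computed alike is the barrier at B3LYP-D3(BJ)/def2-SVP plus the class's median, with an allowance of 2.6 kcal/mol, as an estimate of the barrier at ωB97M-V/def2-TZVP: the sum lay that near in eight of ten or more of the steps counted. Two distances for this step: 1.3 kcal/mol between its barriers at B3LYP-D3(BJ)/def2-SVP and at ωB97M-V/def2-TZVP as they stand, 0.5 kcal/mol once the median is added (35.5 kcal/mol): the latter is within the allowance. This step is one of the 289 steps counted.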